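`CC(=O)/[CH:2]=[N+:9](\C)[CH2-:3].C[C:5](C)=[CH2:1]`

Two bonds have to be made in this step, C2-C5 and C3-C1, and none is drawn as breaking: `CC(=O)/[CH:2]=[N+:9](\C)[CH2-:3].C[C:5](C)=[CH2:1]>>CC(=O)[C@H:2]1[N:9](C)[CH2:3][CH2:1][C:5]1(C)C`. As drawn, from left to right, this step is a 1,3-dipolar cycloaddition of an azomethine ylide to an alkene. Take the left-hand partner atom by atom, `CC(=O)/[CH:2]=[N+:9](\C)[CH2-:3]`. C2 carries a hydrogen and a carbonyl group with its methyl, and it is double-bonded to N9. N9 bears the formal plus charge and a methyl group of its own. C3 is a methylene end with the formal minus charge, single-bonded to N9. The other partner, `C[C:5](C)=[CH2:1]`, is an alkene with two unlike ends: C1 is a plain methylene, and C5 holds two methyl groups. C5-C1 drops to a single bond, and so does C2-N9. The drawing of the product, `CC(=O)[C@H:2]1[N:9](C)[CH2:3][CH2:1][C:5]1(C)C`, holds a five-membered ring with one nitrogen in it, and the carbonyl group stays on as a side chain. The pairing of the atoms can be read straight from that drawing: the methylene end C3 meets the methylene end C1, and C2, with its carbonyl group, meets C5, with its two methyl groups.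

Now to the calculation, where the level is B3LYP-D3(BJ)/def2-SVP in the gas phase, the energies are given in electronic energy and a barrier is counted from the complex of the two partners, unless something else is named. Throughout, by bond order is meant the Wiberg bond order in the IAO basis. The path runs in one stage. The atoms to watch along it are C2 and C5 on one side of the ring being built, C3 and C1 on the other: the point at 26% of the stretch of the path in which the bonds change has an electronic energy at B3LYP-D3(BJ)/def2-SVP in the gas phase of 7.9 kcal/mol above the complex of the two partners, with 2.71 Å for C2-C5 (bond order 0.12), 2.38 Å for C3-C1 (0.21).

Where on the path does the transition state lie? The transition state comes at 38% of the stretch of the path in which the bonds change. The calculation has it in the s-cis shape, with the oxygen of the carbonyl group on the same side of its bond to C2 as the double bond to N9. How high is it? The climb comes out as a 9.4 kcal/mol barrier in electronic energy above the complex of the two partners at B3LYP-D3(BJ)/def2-SVP in the gas phase. Beside it stands a 12.3 kcal/mol barrier in electronic energy above the complex of the two partners at ωB97M-V/def2-TZVP//B3LYP-D3(BJ)/def2-SVP in the gas phase. How far have the bonds come by then? Judged by how far the bond changes have come at the transition state, 31% on average (under 40% early, over 60% late), the transition state is early; the per cent of the stretch says where it lies on the way, which is another measure.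

Then back to the same two atom pairs, C2 with C5 and C3 with C1: the point at 97% of the stretch of the path in which the bonds change has an electronic energy at B3LYP-D3(BJ)/def2-SVP in the gas phase of 26.5 kcal/mol below the complex of the two partners, with 1.82 Å for C2-C5 (bond order 0.81), 1.56 Å for C3-C1 (0.98). The path goes on beyond the point at 97% of that stretch: the energy there is still 9.0 kcal/mol above the minimum at the product end of the path. The step as a whole comes to a -35.5 kcal/mol reaction energy in electronic energy between the minima at the two ends of the path at B3LYP-D3(BJ)/def2-SVP in the gas phase. On the same geometries the more reliable ωB97M-V/def2-TZVP gives this step a reaction energy of -44.5 kcal/mol.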